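In `C[Si](C)(C)[C:5]([CH:1]=[CH2:3])=[CH2:2].C[C:4]#[C:9]C#N>>C[Si](C)(C)[C:5]1=[CH:1][CH2:3][C:4](C)=[C:9](C#N)[CH2:2]1`, the bonds C3-C4 and C2-C9 have to be made, and no bond has to be broken outright. The step drawn here, read from left to right, is a Diels-Alder reaction with an alkyne as the dienophile. The diene `C[Si](C)(C)[C:5]([CH:1]=[CH2:3])=[CH2:2]` is a chain of four carbons running C3, C1, C5, C2, with the double bonds C3-C1 and C5-C2 at its two ends; C3 and C2 are methylene ends, C1 bears one hydrogen, and C5 carries the trimethylsilyl group. The dienophile `C[C:4]#[C:9]C#N` holds the triple bond C4-C9, with a methyl group on C4 and a cyano group on C9. C3 bonds to C4, and C2 bonds to C9. In the same step C3-C1 drops to a single bond, C5-C2 drops to a single bond, and C1-C5 rises to a double bond, while C4-C9 passes from triple to double. The product `C[C:4]1=[C:9](C#N)[CH2:2][C:5]([Si](C)(C)C)=[CH:1][CH2:3]1` has a new six-membered carbon ring, in which C3 and C2 are now methylene groups, each bonded to a carbon of the former alkyne.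

Counted from the separated molecules: electronic energies, gas phase, geometries from B3LYP-D3(BJ)/def2-SVP throughout. The barrier of this step: 20.8 kcal/mol at M06-2X/def2-TZVP; 20.6 kcal/mol at ωB97M-V/def2-TZVP; the move, -0.2 kcal/mol. The 377 steps of its class computed alike show +0.2 kcal/mol in the median for that change, eight of ten between -0.3 kcal/mol and +0.7 kcal/mol: this step lies inside that span. The class's median move, +0.2 kcal/mol, is slight, and the allowance is what counts; the class's median added to the barrier at M06-2X/def2-TZVP estimates the barrier at ωB97M-V/def2-TZVP for a next step computed alike, 0.5 kcal/mol being the allowance: for eight of ten or more of the counted steps the allowance was enough. With nothing added this step's barriers at M06-2X/def2-TZVP and at ωB97M-V/def2-TZVP lie 0.2 kcal/mol apart; the median puts the sum at 21.0 kcal/mol, a distance of 0.4 kcal/mol: within the allowance; for this one step adding the median widens the miss. This step is not among the 377 steps counted.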